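How high is the barrier of this step, `C[Si](C)(C)Oc1cc[n:8][c:2]([N:4]=[N+:5]=[N-:3])c1>>C[Si](C)(C)Oc1cc[n:8]2[c:2](c1)[n:4][n:5][n:3]2`, and how far does it differ from one calculation to another?

Let us start with what the left-hand side shows, atom by atom. C2 is a ring carbon of a pyridine, and it carries the azide group through N4. From N4 the chain runs on to the central nitrogen N5 and ends at the terminal nitrogen N3. N5 bears the formal positive charge and N3 the formal negative one. Directly beside C2 in the ring stands the ring nitrogen N8, which carries neither a substituent nor a hydrogen. The other ring neighbour of C2 is a carbon with one hydrogen. The next ring carbon along bears the trimethylsilyloxy group, with oxygen on the ring, silicon on the oxygen and three methyl groups on the silicon. That carbon stands para to N8. The azide and the ring nitrogen are thus attached to neighbouring positions: N4 sits on C2, and C2 is bonded to N8.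

Now read the right-hand side. Nothing has left and nothing has joined: both structures hold the same atoms, and the step is a ring closure inside one molecule. The step forms N8-N3, a bond between the end of the azide and the ring nitrogen. C2-N4, a single bond on the left, gains double-bond character. The product has a new five-membered ring of four nitrogens and one carbon, fused to the six-membered ring of the pyridine, and it is drawn with no formal charges. The trimethylsilyloxy group stands unchanged on its carbon, and none of its bonds is among those that change.

So much for the drawing; the height of the climb is a matter for the calculation. Energies are electronic, at B3LYP-D3(BJ)/def2-SVP; the barrier is counted from the minimum at the reactant end of the path; each number in a solvent rests on single points at the gas-phase geometries and is set against the gas phase; 0.5 kcal/mol or less counts as about the same. The calculation gives the ring closure a barrier of 20.1 kcal/mol in the gas phase. For acetonitrile, the conductor-like model lowers the barrier by 1.2 kcal/mol; SMD lowers it by 2.0 kcal/mol. For toluene, the conductor-like model lowers the barrier by 0.6 kcal/mol; SMD lowers it by 1.3 kcal/mol. Acetonitrile leaves the barrier 0.6 kcal/mol below where toluene leaves it, both in the conductor-like model.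

Charges are IAO charges. The labelled atoms are the ring nitrogen N8, the ring carbon C2 and the three azide nitrogens N4, N5 and N3, and the bonds that change at them are N8-N3, which forms, C2-N4 and N5-N3. Signs aside, the labelled atoms bear 0.36 e less charge at the transition state than at the reactant end of the path. Take 100 steps computed alike whose labelled atoms bear over 0.10 e less charge, signs aside, at the transition state: acetonitrile in the conductor-like model lowers the barrier in 31 of them, leaves it about the same in 35 and raises it in 34; this step is among the 31 with the lower barrier; in SMD acetonitrile lowers this step's barrier.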